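I begin with what is drawn. The nitrone is `C/[CH:4]=[N+:8](/C)[O-:3]`. C4 carries a methyl group and one hydrogen. C4 is double-bonded to N8. N8 carries another methyl group and a formal positive charge. O3 sits on N8 and carries a formal negative charge. That gives three atoms in a row, C4, N8 and O3, with a carbon at one end and an oxygen at the other. The alkyne is `c1coc(C[C:9]#[CH:1])n1`. C1 is the terminal carbon and carries one hydrogen. C9 is the inner carbon. C9 carries a methylene group, and that methylene links to the oxazole ring. The oxazole ring has five atoms and stands one carbon away from the triple bond.

Now the fork. Each end of the three-atom unit must meet an end of the triple bond. I see two ways to pair them. One way is `C/[CH:4]=[N+:8](/C)[O-:3].c1coc(C[C:9]#[CH:1])n1>>C[C@@H:4]1[N:8](C)[O:3][C:9](Cc2ncco2)=[CH:1]1`. Here C4-C1 forms and O3-C9 forms. The substituted carbon ends up at oxygen, and the product is `C[C@H]1C=C(Cc2ncco2)ON1C`. The other way is `C/[CH:4]=[N+:8](/C)[O-:3].c1coc(C[C:9]#[CH:1])n1>>C[C@H:4]1[N:8](C)[O:3][CH:1]=[C:9]1Cc1ncco1`. Here C4-C9 forms and O3-C1 forms. The substituted carbon ends up at carbon, and the product is `C[C@@H:4]1[C:9](Cc2ncco2)=[CH:1][O:3][N:8]1C`. Both products are rings of five atoms: C4, N8, O3 and the two alkyne carbons. On both paths C4-N8 drops to a single bond. The triple bond between C1 and C9 ends as a double bond. Two bonds form on each path. I keep both paths open.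

Now the expectation from the structures alone. The forecaster reasoned that the oxazolylmethyl group would act as a plain alkyl substituent on the alkyne. It reasoned that the orbitals of the two partners would pair C4 with C1 and O3 with C9. The forecaster expected the group on C9 and the methyl on C4 to get in each other's way if those two carbons met. Pairing C9 with O3 should keep those groups apart. The forecaster expected that the substituted carbon at oxygen path would have the lower barrier. It guessed a figure for the gap between the two barriers as well.

What follows is electronic energy at ωB97M-V/def2-TZVP on geometries from B3LYP-D3(BJ)/def2-SVP in the gas phase, with each barrier counted from the separated molecules, wherever nothing else is named. On the two barriers, the blind forecast that the substituted carbon at oxygen path would have the lower barrier holds: the barrier in electronic energy above the separated molecules at ωB97M-V/def2-TZVP//B3LYP-D3(BJ)/def2-SVP in the gas phase on the substituted carbon at carbon path, 13.4 kcal/mol, is higher than that on the substituted carbon at oxygen path, 12.1 kcal/mol. The blind forecast of 3.0 kcal/mol for the gap by which the substituted carbon at oxygen path would lie below the other, both barriers taken in electronic energy above the separated molecules at ωB97M-V/def2-TZVP//B3LYP-D3(BJ)/def2-SVP in the gas phase, came out 1.7 kcal/mol too large, which counts as a hit.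

I set the two paths against each other. The barrier in electronic energy above the separated molecules at ωB97M-V/def2-TZVP//B3LYP-D3(BJ)/def2-SVP in the gas phase of the substituted carbon at oxygen path lies 1.3 kcal/mol below that of the substituted carbon at carbon path. The substituted carbon at oxygen path is favoured over the substituted carbon at carbon path, of the paths computed.

I turn to the saddle points. On both paths the reacting atoms form a ring of five atoms there. Two distances per path tell me where the new bonds stand. One saddle point has C4-C1 at 2.18 Å and O3-C9 at 2.15 Å at the transition state of the substituted carbon at oxygen path. The other has C4-C9 at 2.19 Å and O3-C1 at 2.09 Å at the transition state of the substituted carbon at carbon path.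

How far have the forming bonds come? Bond orders are Wiberg bond orders in the IAO basis, at B3LYP-D3(BJ)/def2-SVP. The mean share of their change in bond order that the two forming bonds have made at the transition state of the substituted carbon at carbon path, 32%, and that at the transition state of the substituted carbon at oxygen path, 31%, are about the same. The transition state is early in both paths.

How evenly do the two forming bonds share the work on each path? The synchronicity at the transition state of the substituted carbon at carbon path, 0.96, is larger than that at the transition state of the substituted carbon at oxygen path, 0.89.

Now the two products. The reaction energy in electronic energy between the separate, relaxed molecules of the two sides at ωB97M-V/def2-TZVP//B3LYP-D3(BJ)/def2-SVP in the gas phase on the substituted carbon at carbon path, -49.0 kcal/mol, is higher than that on the substituted carbon at oxygen path, -51.4 kcal/mol.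

One last question: how far does the gap hang on the method? The barrier in electronic energy above the separated molecules at B3LYP-D3(BJ)/def2-SVP in the gas phase on the substituted carbon at oxygen path, 6.2 kcal/mol, is lower than that on the substituted carbon at carbon path, 7.7 kcal/mol.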